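`N#CC[C:5]1([F:7])[N:4]=[N:2]1>>N#CC[C:5][F:7].[N:4]#[N:2]`

`F[C:5]1(CC2CC2)[N:4]=[N:2]1>>F[C:5]CC1CC1.[N:4]#[N:2]`

Taken from left to right as drawn, the one reaction is a loss of dinitrogen from a diazirine to a carbene and so is the other.

The single change between the two structures is the group on the methylene carbon attached to C5: a cyano group in the cyano member, a cyclopropyl group in the cyclopropyl member. On the left-hand side of each reaction stands one molecule, a diazirine with a three-membered ring. The ring atoms are C5, N4 and N2, and C5 bears fluorine and the methylene carbon. On the right-hand side stand two molecules: the carbene, in which C5 carries only fluorine and the methylene carbon, and dinitrogen, made up of N4 and N2. The bonds C5-N4 and C5-N2 are gone in both members. The right-hand side has a triple bond between N4 and N2 where the left-hand side has a double bond. On both sides the changed group stands one atom off C5, with the methylene carbon between them.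

A difference of 1.0 kcal/mol or less is too close to call; above that, the lower reaction energy is the more negative or less positive one; only the medium changes; the reaction energies stay electronic and at B3LYP-D3(BJ)/def2-SVP; right-hand side less left-hand side, taken between the separate, relaxed molecules of the two sides: that is either member's reaction energy; in the solvent model no structure is relaxed again: reactants and products stand as optimised in the gas phase.

In the gas phase the cyano member shows a reaction energy of 12.1 kcal/mol, the cyclopropyl member one of 14.6 kcal/mol; the cyano member's reaction energy is the lower of the two, by 2.5 kcal/mol.

The reaction energies in a conductor-like polarizable continuum model of toluene are 11.2 kcal/mol (the cyano member) and 13.6 kcal/mol (the cyclopropyl member): the cyano member is lower in reaction energy by 2.4 kcal/mol.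

Run the cyclopropyl member's reaction forwards and the cyano member's backwards, on paper: the energy of that exchange is the cyclopropyl member's reaction energy less the cyano member's.

The shifts from the gas phase to the conductor-like model of toluene are -0.9 kcal/mol (the cyano member) and -1.0 kcal/mol (the cyclopropyl member); that takes the difference from +2.5 kcal/mol to +2.4 kcal/mol: a change of 0.1 kcal/mol.

For 75 pairs from 57 reactions of the class, the median shift of a reaction energy is 0.9 kcal/mol in size, the median change of a difference 0.1 kcal/mol; eight in ten differences change by 0.3 kcal/mol or less; of 55 pairs with a lower member in the gas phase, that member is still the lower in the conductor-like model of toluene in 54, the other one in none, and the call is too close in 1; this pair was itself counted.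

In the case of one more pair from this class, take the difference in the conductor-like model of toluene to be its value in the gas phase: within 0.3 kcal/mol of that value eight times out of ten; the ranking is kept in 54 of 55 ranked pairs; for a single reaction energy the median shift is 0.9 kcal/mol, two times the difference's 0.1 kcal/mol or more; the 0.3 kcal/mol reflects how the differences scatter, not how accurate the continuum model is.

Carried over unchanged, this pair's difference would be off by 0.1 kcal/mol, within the 0.3 kcal/mol allowed; and the cyano member keeps the lower reaction energy from the gas phase to the conductor-like model of toluene.

How often such an estimate holds was counted on some computed cases of the class; for further cases it may hold less often.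

On the same geometries the more reliable ωB97M-V/def2-TZVP gives gas-phase reaction energies of +5.9 kcal/mol for the cyano member and +8.5 kcal/mol for the cyclopropyl member.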